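`C/[CH:6]=[CH:4]/[CH:2]=[CH:3]/Cl.CC(C)OC[CH:7]=[O:8]`

The ring in which the bonds change holds six atoms, C3, C2, C4, C6, O8 and C7, and the calculation gives the transition state the exo shape; the reaction as drawn is `C/[CH:6]=[CH:4]/[CH:2]=[CH:3]/Cl.CC(C)OC[CH:7]=[O:8]>>CC(C)OC[C@H:7]1[C@H:3](Cl)[CH:2]=[CH:4][C@H:6](C)[O:8]1`. The step drawn here, read from left to right, is a hetero-Diels-Alder reaction of a diene with a heterodienophile. C3 carries the chlorine, C6 carries the methyl group, and C7 is the aldehyde carbon, with O8 as its oxygen. Two bonds form, C3-C7 and C6-O8, and these close the ring of the product. C2-C4 rises to a double bond, while C3-C2, C4-C6 and C7-O8 each drop to a single bond.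

One saddle point stands between the two ends of this step, yet several numbers can be called its barrier. Which kind of energy is meant? From which zero does the count start? How far apart do the resulting numbers lie?

Here the level is ωB97M-V/def2-TZVP//B3LYP-D3(BJ)/def2-SVP in the gas phase, energies are told in electronic energy and a barrier is measured from the separated molecules, save where something else is named. For the bare electronic energy, the calculation finds a barrier of 20.3 kcal/mol above the separated molecules, in electronic energy at ωB97M-V/def2-TZVP//B3LYP-D3(BJ)/def2-SVP in the gas phase. Zero-point energy is the vibrational energy that a molecule keeps even in its lowest vibrational state. Counting that term gives a barrier of 22.6 kcal/mol above the separated molecules, in electronic energy with zero-point energy at ωB97M-V/def2-TZVP//B3LYP-D3(BJ)/def2-SVP in the gas phase. Enthalpy comes next, with a barrier of 21.7 kcal/mol above the separated molecules, in enthalpy at ωB97M-V/def2-TZVP//B3LYP-D3(BJ)/def2-SVP in the gas phase. Free energy then enters, with a barrier of 36.5 kcal/mol above the separated molecules, in free energy (harmonic, 1 atm) at ωB97M-V/def2-TZVP//B3LYP-D3(BJ)/def2-SVP in the gas phase. The treatment of the low modes replaces this with a barrier of 37.1 kcal/mol above the separated molecules, in free energy (low modes after Grimme, 1 atm) at ωB97M-V/def2-TZVP//B3LYP-D3(BJ)/def2-SVP in the gas phase. A change of standard state brings a barrier of 34.6 kcal/mol above the separated molecules, in free energy (harmonic, 1 M) at ωB97M-V/def2-TZVP//B3LYP-D3(BJ)/def2-SVP in the gas phase. With both that standard state and the treatment of the low modes, the step has a barrier of 35.2 kcal/mol above the separated molecules, in free energy (low modes after Grimme, 1 M) at ωB97M-V/def2-TZVP//B3LYP-D3(BJ)/def2-SVP in the gas phase.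

All of these numbers start from the separated molecules. The two partners also meet in a complex at the reactant end of the path, and this minimum is a starting point of its own. The other zero gives a barrier of 24.2 kcal/mol above the complex of the two partners, in electronic energy at ωB97M-V/def2-TZVP//B3LYP-D3(BJ)/def2-SVP in the gas phase. The same zero carries a barrier of 30.3 kcal/mol above the complex of the two partners, in free energy (harmonic, 1 M) at ωB97M-V/def2-TZVP//B3LYP-D3(BJ)/def2-SVP in the gas phase. How far apart do the two zeros lie? Counted from the complex of the two partners the barrier in electronic energy at B3LYP-D3(BJ)/def2-SVP in the gas phase is 6.4 kcal/mol higher than counted from the separated molecules. The depth of the complex is no sharp number here: in a double-zeta basis close partners borrow each other's basis functions, and that lowers both the complex and the transition state by a few kcal/mol against the separated molecules.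

Where does the step lead? The step shows a reaction energy that comes to -23.3 kcal/mol between the minima at the two ends of the path, in electronic energy at B3LYP-D3(BJ)/def2-SVP in the gas phase. The same path has a reaction energy that comes to -26.3 kcal/mol between the minima at the two ends of the path, in electronic energy at ωB97M-V/def2-TZVP//B3LYP-D3(BJ)/def2-SVP in the gas phase.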